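`Fc1c(F)c(F)c([C:7]([CH:2]=[C:10]=[O:3])=[O:4])c(F)c1F.FC(F)(F)[CH:9]=[O:8]>>Fc1c(F)c(F)c([C:7]2=[CH:2][C:10](=[O:3])[O:8][C@H:9](C(F)(F)F)[O:4]2)c(F)c1F`

`N#CC[C:7](=[O:4])[CH:2]=[C:10]=[O:3].FC(F)(F)[CH:9]=[O:8]>>N#CC[C:7]1=[CH:2][C:10](=[O:3])[O:8][C@@H:9](C(F)(F)F)[O:4]1`

One class holds both reactions shown: taken from left to right as drawn, either one is a [4+2] cycloaddition of an alpha-oxoketene with a carbonyl compound to a 1,3-dioxin-4-one.

The pentafluorophenyl member and the cyanomethyl member differ at one spot: the group on C7, a pentafluorophenyl ring in the pentafluorophenyl member and a cyanomethyl group in the cyanomethyl member. On the left-hand side of each reaction stand two molecules. One is the alpha-oxoketene, in which C7 carries the carbonyl oxygen O4 and is joined to C2, while C2 is double-bonded to C10, and C10 is double-bonded to O3. The other is an aldehyde, with O8 double-bonded to C9 and a trifluoromethyl group on C9. On the right-hand side stands one molecule holding a six-membered ring. Its ring atoms, in sequence, are O4, C7, C2, C10, O8 and C9. Two bonds form, the same pair in both members: O4-C9 closes one end of the ring and C10-O8 closes the other. Of the bonds already there, C9-O8 drops to a single bond, O4-C7 drops to a single bond, C2-C10 drops to a single bond, and C7-C2 rises to a double bond. The changed group sits directly on C7 on both sides: on a carbonyl carbon on the left, on a ring carbon on the right. C7 is itself an atom whose bonds change, and it stands one bond from O4, an end of the new O4-C9 bond.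

Reaction energies are ranked with their signs, the more negative being the lower, and not ranked at 1.0 kcal/mol or less apart; the four reaction energies are computed at B3LYP-D3(BJ)/def2-SVP for the gas phase; right-hand side less left-hand side, taken between the separate, relaxed molecules of the two sides: that is either member's reaction energy; reactants and products keep the structures optimised at B3LYP-D3(BJ)/def2-SVP, where their harmonic frequencies are computed as well; each free energy is that of ideal gases at 1 atm and 298.15 K; where two molecules become one, the free motion of two is traded for vibration in one, and the entropy so lost puts the reaction energy in free energy above the electronic one.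

The pentafluorophenyl member's reaction energy in electronic energy amounts to -35.6 kcal/mol, the cyanomethyl member's to -32.8 kcal/mol; the pentafluorophenyl member's reaction energy is the lower of the two, by 2.8 kcal/mol.

Taken in free energy, the reaction energy is -16.1 kcal/mol in the pentafluorophenyl member's case and -13.3 kcal/mol in the cyanomethyl member's: a difference of 2.8 kcal/mol, and the pentafluorophenyl member lies lower.

On paper, the cyanomethyl member's reaction forwards and the pentafluorophenyl member's backwards add up to an exchange, whose energy is the cyanomethyl member's reaction energy less the pentafluorophenyl member's.

On going from electronic energy to free energy the reaction energy of the pentafluorophenyl member shifts by +19.5 kcal/mol, the one of the cyanomethyl member by +19.5 kcal/mol; the difference is +2.8 kcal/mol both times: unchanged to the tenth.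

For this class the count runs over 824 pairs, which draw on 468 reactions: this change of the kind of energy shifts a reaction energy by 19.7 kcal/mol and the difference within a pair by 0.4 kcal/mol, median sizes; in eight pairs out of ten the difference changes by at most 0.8 kcal/mol; of 551 pairs with a lower member in electronic energy, that member is still the lower in free energy in 498, the other one in 3, and the call is too close in 50; that count includes this pair.

For one more pair from the class, estimate the difference in free energy by the one in electronic energy; eight times out of ten the two lie within 0.8 kcal/mol; the lower member stays the lower in 498 of 551 pairs that can be ranked; the 0.4 kcal/mol of a difference compares with 19.7 kcal/mol for a reaction energy on its own: at least double; what is measured is the change of the kind of energy, not the error of the harmonic treatment.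

In this pair the difference is the same to the tenth at both settings, within the rule's 0.8 kcal/mol; in electronic energy as in free energy, the lower reaction energy belongs to the pentafluorophenyl member.

How often such an estimate holds was counted on some computed cases of the class; for further cases it may hold less often.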